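Before any energy is quoted, what do the drawn structures themselves say? The reactant is `[H]/N=[C:7](/[CH:2]=[C:9](N)N)[CH2:6]C`. C7 is the imine carbon: it carries the nitrogen with its hydrogen, the methylene C6 of an ethyl group, and the vinylic carbon C2. C2 is doubly bonded to C9, and C9 bears two amino groups. The product is `C[CH2:6][C:9](N)(N)[CH:2]=[C:7]=N`. Here the ethyl group stands on C9, next to the two amino groups, and C7 keeps only C2 and its nitrogen as neighbours.

Which bonds have to change for that? C6-C7 breaks, and C6-C9 forms. C9-C2 drops to a single bond, and C7-C2 rises to a double bond. The ethyl group thus moves from one end of a chain of three carbons to the other end. At the saddle point the reacting atoms C6, C7, C2 and C9 form a ring of four atoms.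

What must be fixed before a barrier means anything? The level, the medium, the kind of energy and the zero all need naming. In what follows, energies are given in electronic energy at B3LYP-D3(BJ)/def2-SVP in the gas phase, unless something else is named, and a barrier is counted from the minimum at the reactant end of the path. The saddle point and the minima on both sides were optimised at that level, and every other level is a single point on those structures.

How high is the climb for this shift of an ethyl group, and what does each level say of it? In answer, keeping the structures of the saddle point and of the minima on both sides as B3LYP-D3(BJ)/def2-SVP gave them, the barrier in electronic energy above the minimum at the reactant end of the path in the gas phase is 78.3 kcal/mol at B3LYP-D3(BJ)/def2-SVP, 83.5 kcal/mol at M06-2X/def2-TZVP and 82.9 kcal/mol at ωB97M-V/def2-TZVP.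

What does the step cost between its two ends? At the geometry's own level the calculation finds a reaction energy in electronic energy between the minima at the two ends of the path at B3LYP-D3(BJ)/def2-SVP in the gas phase that comes to 25.5 kcal/mol. The next level yields a reaction energy in electronic energy between the minima at the two ends of the path at M06-2X/def2-TZVP//B3LYP-D3(BJ)/def2-SVP in the gas phase that comes to 21.1 kcal/mol. The last one comes with a reaction energy in electronic energy between the minima at the two ends of the path at ωB97M-V/def2-TZVP//B3LYP-D3(BJ)/def2-SVP in the gas phase that comes to 21.1 kcal/mol.

By how much does the barrier differ from that of the geometry's own level? Taking the levels in the same order, in electronic energy in the gas phase, the change from B3LYP-D3(BJ)/def2-SVP to M06-2X/def2-TZVP//B3LYP-D3(BJ)/def2-SVP raises the barrier, counted from the minimum at the reactant end of the path, by 5.2 kcal/mol. For the remaining level, in electronic energy in the gas phase, the change from B3LYP-D3(BJ)/def2-SVP to ωB97M-V/def2-TZVP//B3LYP-D3(BJ)/def2-SVP raises the barrier, counted from the minimum at the reactant end of the path, by 4.6 kcal/mol.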